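`C[C@@:8]1([CH:7]=O)[CH:9]=[CH:1][CH:3]=[C:6]1c1cccnc1`

The reactant is built on a ring of five carbon atoms. Its saturated carbon, C8, bears a methyl group and a formyl group whose carbon is C7. Next to C8 stands C6, which carries a pyridine ring and belongs to the C6-C3 double bond, while the second ring double bond is C1-C9. The step as drawn is `C[C@@:8]1([CH:7]=O)[CH:9]=[CH:1][CH:3]=[C:6]1c1cccnc1>>C[C:8]1=[CH:9][CH:1]=[CH:3][C@:6]1(c1cccnc1)[CH:7]=O`. The step drawn here, read from left to right, is a [1,5]-sigmatropic shift of an acyl group around a cyclopentadiene ring. C7-C6 forms and C7-C8 breaks. C8-C9 rises to a double bond and C3-C1 rises to a double bond. C6-C3 drops to a single bond and C1-C9 drops to a single bond. In the product, C6 is the saturated carbon and holds both the pyridine ring and the formyl group, and the methyl group stays on C8, now an alkene carbon.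

The forecaster reasoned that the carbonyl carbon could accept electron density from the diene. It pictured that carbon with partial bonds to C8 and C6 at once. It reasoned that the oxygen lone pairs and the carbon-oxygen pi system would stabilise this bridged arrangement. The forecaster reasoned that a methyl group on the alkene would give some stabilisation. It argued that the lost conjugation between the pyridine ring and the diene would cost more, and it expected the product to lie above the reactant.

Energies are given in electronic energy at ωB97M-V/def2-TZVP//B3LYP-D3(BJ)/def2-SVP in the gas phase, unless something else is named, and a barrier is counted from the reactant at its lowest located minimum. For the saddle point of this step, the calculation reaches a 16.7 kcal/mol barrier in electronic energy above the reactant at its lowest located minimum at ωB97M-V/def2-TZVP//B3LYP-D3(BJ)/def2-SVP in the gas phase. The blind forecast of 22.0 kcal/mol for the barrier in electronic energy above the reactant at its lowest located minimum at ωB97M-V/def2-TZVP//B3LYP-D3(BJ)/def2-SVP in the gas phase came out 5.3 kcal/mol too high.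

The same saddle point can be quoted in other kinds of energy. The first stop is a 15.8 kcal/mol barrier in electronic energy with zero-point energy above the reactant at its lowest located minimum at ωB97M-V/def2-TZVP//B3LYP-D3(BJ)/def2-SVP in the gas phase. Thermal terms then bring a 15.4 kcal/mol barrier in enthalpy above the reactant at its lowest located minimum at ωB97M-V/def2-TZVP//B3LYP-D3(BJ)/def2-SVP in the gas phase. The next entry is a 16.5 kcal/mol barrier in free energy (harmonic, 1 atm) above the reactant at its lowest located minimum at ωB97M-V/def2-TZVP//B3LYP-D3(BJ)/def2-SVP in the gas phase. The treatment of low modes after Grimme places the entropy of each vibration between that of a harmonic oscillator and that of a free rotor, the softer the vibration the closer to the rotor, and it keeps zero-point energy and enthalpy harmonic. That treatment yields a 16.4 kcal/mol barrier in free energy (low modes after Grimme, 1 atm) above the reactant at its lowest located minimum at ωB97M-V/def2-TZVP//B3LYP-D3(BJ)/def2-SVP in the gas phase. A change of standard state brings a 16.5 kcal/mol barrier in free energy (harmonic, 1 M) above the reactant at its lowest located minimum at ωB97M-V/def2-TZVP//B3LYP-D3(BJ)/def2-SVP in the gas phase.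

The geometries can also stay fixed while the method changes. With the saddle point and the minima on both sides kept as optimised at B3LYP-D3(BJ)/def2-SVP, the barrier in electronic energy above the reactant at its lowest located minimum in the gas phase comes to 16.7 kcal/mol at B3LYP-D3(BJ)/def2-SVP, 15.8 kcal/mol at M06-2X/6-311+G(d,p), 15.5 kcal/mol at M06-2X/def2-TZVP, 17.4 kcal/mol at ωB97X-D/6-311+G(d,p) and 16.7 kcal/mol at ωB97M-V/def2-TZVP. For one of these methods, going from B3LYP-D3(BJ)/def2-SVP to M06-2X/def2-TZVP//B3LYP-D3(BJ)/def2-SVP, in electronic energy in the gas phase, lowers the barrier, counted from the reactant at its lowest located minimum, by 1.2 kcal/mol.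

The medium comes next. Going from the gas phase to a conductor-like polarizable continuum model of acetonitrile at B3LYP-D3(BJ)/def2-SVP, in electronic energy, moves the barrier, counted from the reactant at its lowest located minimum, by 0.7 kcal/mol, which counts as about the same. Going from the gas phase to a conductor-like polarizable continuum model of toluene at B3LYP-D3(BJ)/def2-SVP, in electronic energy, moves the barrier, counted from the reactant at its lowest located minimum, by 0.4 kcal/mol, which counts as about the same.

The path closes with a reaction energy of 3.4 kcal/mol in electronic energy between the minima at the two ends of the path at ωB97M-V/def2-TZVP//B3LYP-D3(BJ)/def2-SVP in the gas phase. The blind forecast of 4.0 kcal/mol for the reaction energy in electronic energy between the separate, relaxed molecules of the two sides at ωB97M-V/def2-TZVP//B3LYP-D3(BJ)/def2-SVP in the gas phase came out 0.6 kcal/mol too high, which counts as a hit.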